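`CCCC[S:2]C.COC[CH2:4][Br:9]`

Notes to self on this step. S2-C4 has to form and C4-Br9 has to break; those are the only two bonds that change. Drawn out, the reaction is `CCCC[S:2]C.COC[CH2:4][Br:9]>>CCCC[S@+:2](C)[CH2:4]COC.[Br-:9]`. The step drawn here, read from left to right, is a bimolecular alkylation of a sulfide by an alkyl halide to a sulfonium salt.

Left side, reading the structures. S2 stands in a neutral sulfide with two carbon neighbours, a methyl group and a straight butyl chain. C4 is a methylene carbon that holds Br9 and is joined to the neighbouring methylene carbon, which carries the methoxy group. Neither partner has a ring. Right side. S2 now has three carbon neighbours, the methyl group, the butyl chain and C4, and it carries a formal positive charge. Br9 stands alone as bromide with a formal negative charge. Two neutral partners on the left, one cation and one anion on the right, so the charges balance. Both changing bonds meet at C4, which is the atom to keep in view. The methoxy oxygen and the butyl chain keep all their bonds.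

Along the path the bonds change in one stage. From here on I want energies and bond orders, taken along the path from the reactant end to the product end. The conventions go down once. Barriers are counted from the complex of the two partners; unless something else is named they are given in electronic energy, in a conductor-like polarizable continuum model of acetonitrile, at B3LYP-D3(BJ)/ma-def2-SVP (with p functions on hydrogen); the geometries were optimised in that medium too. Bond orders are Wiberg bond orders in the IAO basis.

Now the two labelled distances, S2-C4 and C4-Br9: at 24% of the stretch of the path in which the bonds change the electronic energy at B3LYP-D3(BJ)/ma-def2-SVP (with p functions on hydrogen) in a conductor-like polarizable continuum model of acetonitrile is 13.1 kcal/mol above the complex of the two partners, with S2-C4 at 2.75 Å (bond order 0.15), C4-Br9 at 2.30 Å (0.72).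

Where does the transition state lie? The transition state comes at 44% of the stretch of the path in which the bonds change. How far have the bond changes come at that point? Judged by how far the bond changes have come at the transition state, 42% on average (under 40% early, over 60% late), the transition state is central; the per cent of the stretch says where it lies on the way, which is another measure. How high is the barrier? The calculation gives a 15.6 kcal/mol barrier in electronic energy above the complex of the two partners at B3LYP-D3(BJ)/ma-def2-SVP (with p functions on hydrogen) in a conductor-like polarizable continuum model of acetonitrile. Beside it stands a 20.9 kcal/mol barrier in electronic energy above the complex of the two partners at ωB97M-V/def2-TZVP//B3LYP-D3(BJ)/ma-def2-SVP (with p functions on hydrogen) in a conductor-like polarizable continuum model of acetonitrile.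

Then C4 again, with S2-C4 and C4-Br9 in view: at 77% of the stretch of the path in which the bonds change the electronic energy at B3LYP-D3(BJ)/ma-def2-SVP (with p functions on hydrogen) in a conductor-like polarizable continuum model of acetonitrile is 7.5 kcal/mol above the complex of the two partners, with S2-C4 at 2.19 Å (bond order 0.73), C4-Br9 at 2.81 Å (0.13). The point at 77% of that stretch is not the path's end: its energy stands 19.8 kcal/mol above the minimum at the product end of the path. The whole step has a reaction energy of -12.3 kcal/mol in electronic energy between the minima at the two ends of the path at B3LYP-D3(BJ)/ma-def2-SVP (with p functions on hydrogen) in a conductor-like polarizable continuum model of acetonitrile.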